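`Cl[C:7]1=[C:1](c2ccncc2)[CH2:6][C:4](=[O:3])[CH2:9]1`

Two bonds have to be broken, C9-C4 and C6-C4, and no bond has to be made between atoms that are apart at the start; the reaction as drawn is `Cl[C:7]1=[C:1](c2ccncc2)[CH2:6][C:4](=[O:3])[CH2:9]1>>[O+:3]#[C-:4].Cl[C:7](=[CH2:9])[C:1](c1ccncc1)=[CH2:6]`. As drawn, from left to right, this step is a cheletropic loss of carbon monoxide from a cyclic ketone to a diene. The ketone `[O:3]=[C:4]1[CH2:9][C:7](Cl)=[C:1](c2ccncc2)[CH2:6]1` is a five-membered ring of C7, C1, C6, C4 and C9. Its carbonyl carbon C4 carries O3 and has the methylene carbons C6 and C9 as its two ring neighbours. The ring double bond joins C7 and C1: C7 bears chlorine, and C1 bears a pyridine ring, attached through the ring carbon para to its nitrogen. The fragment `[C-:4]#[O+:3]` is carbon monoxide and consists of C4 and O3 alone, with C4-O3 drawn double in the ketone and triple in this product. The diene `[CH2:9]=[C:7](Cl)[C:1](=[CH2:6])c1ccncc1` is an open chain of C9, C7, C1 and C6, with C9 and C6 as its methylene ends. In it, C9-C7 rises to a double bond, C1-C6 rises to a double bond, and C7-C1 drops to a single bond. No structure was relaxed in a solvent model: each such model acts on the gas-phase geometries as they are; all barriers rest on electronic energies from B3LYP-D3(BJ)/def2-SVP; as its zero a barrier has the reactant at its lowest located minimum. This step's barrier stands at 56.2 kcal/mol in the gas phase and at 57.2 kcal/mol in a conductor-like polarizable continuum model of toluene; the shift with the change of medium is +1.0 kcal/mol. In the class as counted, 453 steps, the barrier shifts by a median of +1.1 kcal/mol, in eight of ten steps by +0.6 kcal/mol to +1.4 kcal/mol; this step is one of the counted; it lies within that span. Where a further step of this class comes in, add 1.1 kcal/mol to its barrier in the gas phase to estimate the one in the conductor-like model of toluene, in most cases within 0.5 kcal/mol, the span's greatest distance from the median; the margin is as wide as the shift scatters in the class and says nothing of a model's accuracy. Carried out on this step, the rule gives 56.2 kcal/mol plus 1.1 kcal/mol, that is 57.3 kcal/mol; in the conductor-like model of toluene the calculation finds 57.2 kcal/mol; the gap, 0.1 kcal/mol, lies inside the margin; without the 1.1 kcal/mol of the rule the gap is 1.0 kcal/mol.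

How often such an estimate holds was counted on some computed cases of the class; for further cases it may hold less often.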